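`COC[C@@]1(C(=O)OC)C[C@@H:5]2[N:8]=[N:3][C@@:1]1(C)[N:9]=[N:6]2`

Take the two bridgehead carbons of the bicycle. C1 carries a methyl group and is bonded to a quaternary ring carbon, which bears a methoxymethyl group and a methyl ester group. C5 carries a hydrogen and is bonded to a ring methylene. C1 also holds N3 and N9, and C5 holds N8 and N6. N3 is double-bonded to N8, and N9 to N6.

The reaction as drawn is `COC[C@@]1(C(=O)OC)C[C@@H:5]2[N:8]=[N:3][C@@:1]1(C)[N:9]=[N:6]2>>COC[C@@]1(C(=O)OC)C[CH:5]=[N:8][N:3]=[C:1]1C.[N:6]#[N:9]`. As drawn, from left to right, this step is a retro-Diels-Alder loss of dinitrogen from the bicyclic adduct of an azine and an alkene.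

Two bonds break, C1-N9 and N6-C5, and N9 and N6 leave as a molecule of dinitrogen, with N9-N6 rising to a triple bond. In the ring that stays, C1-N3 rises to a double bond, C5-N8 rises to a double bond, and N8-N3 drops to a single bond. That ring holds six atoms.

What has to be known now? How high is the saddle point between these two structures, and does that height change with the kind of energy quoted? How much energy separates the two ends of the path? Each answer needs its kind of energy named. As a convention, the level is ωB97M-V/def2-TZVP//B3LYP-D3(BJ)/def2-SVP in the gas phase and the energies are given in electronic energy, unless something else is named; a barrier is counted from the reactant at its lowest located minimum.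

On that footing the step has a 13.9 kcal/mol barrier in electronic energy above the reactant at its lowest located minimum at ωB97M-V/def2-TZVP//B3LYP-D3(BJ)/def2-SVP in the gas phase. Is that the whole story of the climb? Zero-point energy is the vibrational energy that a molecule keeps even in its ground state. With that term in place, the saddle point stands at a 12.3 kcal/mol barrier in electronic energy with zero-point energy above the reactant at its lowest located minimum at ωB97M-V/def2-TZVP//B3LYP-D3(BJ)/def2-SVP in the gas phase.

What happens once thermal terms enter? The calculation places the saddle point at a 12.4 kcal/mol barrier in enthalpy above the reactant at its lowest located minimum at ωB97M-V/def2-TZVP//B3LYP-D3(BJ)/def2-SVP in the gas phase. And the free energy? The step shows a 12.6 kcal/mol barrier in free energy (harmonic, 1 atm) above the reactant at its lowest located minimum at ωB97M-V/def2-TZVP//B3LYP-D3(BJ)/def2-SVP in the gas phase.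

Do the low vibrational modes need separate care? Their treatment yields a 12.4 kcal/mol barrier in free energy (low modes after Grimme, 1 atm) above the reactant at its lowest located minimum at ωB97M-V/def2-TZVP//B3LYP-D3(BJ)/def2-SVP in the gas phase. Does the standard state matter? With the other standard state, the step has a 12.6 kcal/mol barrier in free energy (harmonic, 1 M) above the reactant at its lowest located minimum at ωB97M-V/def2-TZVP//B3LYP-D3(BJ)/def2-SVP in the gas phase. The same change, with the low modes treated separately, brings a 12.4 kcal/mol barrier in free energy (low modes after Grimme, 1 M) above the reactant at its lowest located minimum at ωB97M-V/def2-TZVP//B3LYP-D3(BJ)/def2-SVP in the gas phase.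

One question remains: where does the step lead?

The step has a reaction energy in electronic energy between the minima at the two ends of the path at B3LYP-D3(BJ)/def2-SVP in the gas phase that comes to -35.3 kcal/mol.

The path shows a reaction energy in electronic energy between the minima at the two ends of the path at ωB97M-V/def2-TZVP//B3LYP-D3(BJ)/def2-SVP in the gas phase that comes to -38.0 kcal/mol.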